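I start with what the forecaster could see. It had the two drawn molecules, the list of bonds that change, the level and the medium. It had no number from any calculation. I write the reaction down: `Br[C:7]([CH:2]=[CH2:1])=[CH2:8].O=C1OCC[C:3]1=[CH2:4]>>O=C1OCC[C@:3]12[CH2:8][C:7](Br)=[CH:2][CH2:1][CH2:4]2`. To fix names, partner A is `[CH2:1]=[CH:2][C:7](=[CH2:8])Br`, which bears C1, C2, C7 and C8, and partner B is `[CH2:4]=[C:3]1CCOC1=O`, which bears C3 and C4. Partner A carries its bromine on C7, with C1 and C8 as the chain ends. Partner B has a methylene end, C4, on ring carbon C3, next to the lactone carbonyl. C1-C4 forms and C8-C3 forms. C3 then belongs to two rings at once. The reacting atoms make a ring of six at the transition state, and the approach is endo.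

Now the reasoning I was handed. The forecaster reasoned that C3 would become fully substituted and that bonding to it should be slowed. It expected the bromine beside C8 to add to that effect. It therefore expected the contact at the methylene end to be the tighter of the two at the saddle point. For the barrier, the forecaster reasoned that the conjugated carbonyl would help the alkene react. It thought that the double substitution of that alkene and the new spiro carbon would add cost. The forecaster judged that the saddle point should come early, with both contacts still long, since it expected the ring closure to release energy.

I go to the geometry. I check that I am on a true saddle point: the optimised structure has a single imaginary frequency of 454i cm-1. I ask about the methylene end, and the structure shows C1-C4 at 2.11 Å at the transition state. On this distance, the forecast of 2.15 Å for C1-C4 was 0.04 Å too long, which counts as a hit. Then the contact at the ring carbon, where I find C8-C3 at 2.48 Å. The forecast of 2.45 Å for C8-C3 was 0.03 Å too short, which counts as a hit. For scale I note the finished bonds: C1-C4 at 1.54 Å at the product end of the path and C8-C3 at 1.57 Å.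

Next question: how far have the bonds come? One definition is needed: by bond order is meant the Wiberg bond order in the IAO basis, by charge the IAO charge, at B3LYP-D3(BJ)/def2-SVP. With that settled, C1-C4 stands at 43% of its change in bond order at the transition state, and C8-C3 stands at 26% of its change in bond order. I also take the mean: on average the two forming bonds stand at 34% of their change in bond order. As for where the saddle point lies, the blind forecast that the transition state would be early holds: the saddle point is early. I add that the path has a single stage.

Now the energies. A convention comes in here: what follows is electronic energy at ωB97X-D/def2-TZVP on geometries from B3LYP-D3(BJ)/def2-SVP in the gas phase wherever nothing else is named, with each barrier counted from the separated molecules. I look at what the climb is made of: the 18.3 kcal/mol of electronic energy to distort partner A, the 9.9 kcal/mol of electronic energy to distort partner B and the electronic interaction energy of -16.1 kcal/mol between them add up to the barrier of 12.1 kcal/mol in electronic energy above the separated molecules at B3LYP-D3(BJ)/def2-SVP in the gas phase. The end of the path comes next, and the calculation gives a reaction energy in electronic energy between the separate, relaxed molecules of the two sides at ωB97X-D/def2-TZVP//B3LYP-D3(BJ)/def2-SVP in the gas phase that comes to -47.7 kcal/mol. One question is left: how high is the climb at the level the forecaster was asked about? The computed answer is a barrier in electronic energy above the separated molecules at ωB97X-D/def2-TZVP//B3LYP-D3(BJ)/def2-SVP in the gas phase that comes to 19.8 kcal/mol. Set against that figure, the blind forecast of 22.0 kcal/mol for the barrier in electronic energy above the separated molecules at ωB97X-D/def2-TZVP//B3LYP-D3(BJ)/def2-SVP in the gas phase was 2.2 kcal/mol too high.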